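At the reactant end of the path stands the left-hand structure of `C/[N:2]=[C:5](\c1ccc(-c2ccc(Br)cc2)cc1)[N:6]=[N+:4]=[N-:9]>>C[n:2]1[c:5](-c2ccc(-c3ccc(Br)cc3)cc2)[n:6][n:4][n:9]1`. There C5 carries three substituents: the bromobiphenyl group, N2 and N6. N2 bears the methyl group and is joined to C5 by a double bond. N6 is the inner atom of a chain of three nitrogens, N6, N4 and N9, drawn with two double bonds; N4 carries the positive formal charge and N9 the negative one.

The step drawn here, read from left to right, is an azide-tetrazole ring closure.

The right-hand structure holds a five-membered ring of one carbon and four nitrogens, with the methyl group on a ring nitrogen and the bromobiphenyl group on the ring carbon. The one bond that forms is N2-N9, which joins the methyl-bearing nitrogen to the terminal atom of the chain, and no bond breaks as drawn. The bond orders are of Wiberg's kind, in the IAO basis. Drawn with localised bonds in the ring, C5-N6 rises to a double bond, and N2-C5 and N4-N6 each drop to a single bond. The two benzene rings of the bromobiphenyl group and its bromine take no part in the bonds that change.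

What do the structures leave open? They leave open where on the path the transition state stands, how high the path climbs there, and in how many stages it runs. The level is B3LYP-D3(BJ)/def2-SVP in the gas phase and the energies are given in electronic energy, unless something else is named; a barrier is counted from the minimum at the reactant end of the path. The two atoms to watch along the way are N2 and N9, the ends of the new bond. In the calculation, at 25% of the stretch of the path in which the bonds change the electronic energy at B3LYP-D3(BJ)/def2-SVP in the gas phase is 12.8 kcal/mol above the minimum at the reactant end of the path, with N2-N9 at 2.26 Å (bond order 0.26).

Where does the transition state lie? The transition state lies at 32% of the stretch of the path in which the bonds change. Judged by how far the bond changes have come, the transition state is early. How high does the path stand at that point? The climb comes out as a 13.0 kcal/mol barrier in electronic energy above the minimum at the reactant end of the path at B3LYP-D3(BJ)/def2-SVP in the gas phase, and beside it stands a 13.8 kcal/mol barrier in electronic energy above the minimum at the reactant end of the path at ωB97M-V/def2-TZVP//B3LYP-D3(BJ)/def2-SVP in the gas phase.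

In how many stages does the path run? The path runs in one stage. How far along the stretch does N2-N9 reach the midpoint of its change? N2-N9 reaches half of its change at 58% of the stretch of the path in which the bonds change. Then, for N2 and N9 on the computed path, at 96% of the stretch of the path in which the bonds change the electronic energy at B3LYP-D3(BJ)/def2-SVP in the gas phase is 11.2 kcal/mol below the minimum at the reactant end of the path, with N2-N9 at 1.46 Å (bond order 1.10). At 96% of that stretch the path is not yet at its end: the energy there lies 6.9 kcal/mol above the minimum at the product end of the path. The calculation gives a reaction energy of -18.1 kcal/mol in electronic energy between the minima at the two ends of the path at B3LYP-D3(BJ)/def2-SVP in the gas phase.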